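What do the structures as drawn say, and where do they stop saying anything? One partner is `C/[N+:5]([O-:7])=[CH:3]/c1ccc(Cl)cc1`. Its carbon C3 carries a hydrogen and a para-chlorophenyl ring and is drawn with a double bond to N5. N5 bears a methyl group and a formal positive charge, and O7, bonded only to N5, bears the formal negative charge. The other partner is `C[C:8]#[CH:9]`, with a triple bond between C8 and C9. C8 carries a methyl group, while C9 carries only a hydrogen. The product is `C[N:5]1[O:7][CH:9]=[C:8](C)[C@H:3]1c1ccc(Cl)cc1`.

Comparing the two sides fixes the bookkeeping. C3-C8 forms and O7-C9 forms. C3-N5 drops to a single bond. C8-C9 drops to a double bond. The reacting atoms C3, N5, O7, C9 and C8 make up a ring of five, so the product is a five-membered heterocycle in which the methyl-bearing carbon sits next to the carbon with the aryl group, and the hydrogen-bearing carbon is attached to oxygen.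

The drawing is silent on the course of the reaction. How high is the climb? Where on the way does the top lie? How far have the two new bonds come there? Do the changes happen in one sweep or in separate episodes? Each of these needs a number, and each number needs its conventions laid down in advance. On the energies, what follows is electronic energy at B3LYP-D3(BJ)/def2-SVP in the gas phase wherever nothing else is named, with each barrier counted from the complex of the two partners. On the bonds, bond orders are Wiberg bond orders in the IAO basis.

The question of sweep or episodes comes up at once. The calculation finds that along the path the bonds change in one stage. Where is the summit? The calculation finds that the transition state comes at 41% of the stretch of the path in which the bonds change.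

What is there to look at in the molecule at this place? The two gaps that have to close, one between carbon and carbon, the other between oxygen and carbon, each with its length and its bond order. The calculation gives that at 41% of the stretch of the path in which the bonds change the electronic energy at B3LYP-D3(BJ)/def2-SVP in the gas phase is 19.7 kcal/mol above the complex of the two partners, with C3-C8 at 2.23 Å (bond order 0.32), O7-C9 at 2.03 Å (0.37). Reading the position against the bond changes, judged by how far the bond changes have come, the transition state is early. As for the two new bonds against each other, O7-C9 and C3-C8 are about equally far along at the transition state.

A sceptic asks whether the height of the summit depends on the method that weighs it. The path's own level gives a barrier of 19.7 kcal/mol in electronic energy above the complex of the two partners at B3LYP-D3(BJ)/def2-SVP in the gas phase. On the same geometries the second method gives a barrier of 24.1 kcal/mol in electronic energy above the complex of the two partners at M06-2X/def2-TZVP//B3LYP-D3(BJ)/def2-SVP in the gas phase.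

Beyond the summit, what remains to be known is where each new bond passes the midpoint of its change. By the calculation, C3-C8 reaches half of its change at 53% of the stretch of the path in which the bonds change, and O7-C9 reaches half of its change at 53% of that stretch.

The closing thing to inspect is the product end of the stretch. The same two contacts are the ones to watch, now as ring bonds, along with the energy relative to the starting complex. The calculation finds that at 99% of the stretch of the path in which the bonds change the electronic energy at B3LYP-D3(BJ)/def2-SVP in the gas phase is -28.0 kcal/mol above the complex of the two partners, with C3-C8 at 1.58 Å (bond order 0.93), O7-C9 at 1.42 Å (1.00).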